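The methoxy member: `CC[N+:5](=[CH2:3])[O-:2].CO/[CH:9]=[CH:4]/C>>CC[N:5]1[CH2:3][C@@H:9](OC)[C@H:4](C)[O:2]1`. The hydroxymethyl member: `CC[N+:5](=[CH2:3])[O-:2].C/[CH:4]=[CH:9]/CO>>CC[N:5]1[CH2:3][C@@H:9](CO)[C@H:4](C)[O:2]1`. Read from left to right, both reactions drawn here are of one class: each is a 1,3-dipolar cycloaddition of a nitrone to an alkene.

The single change between the two structures lies on C9 of the alkene: the methoxy member carries a methoxy group there, attached through its oxygen, and the hydroxymethyl member carries a hydroxymethyl group, attached through its carbon. The alkene of the methoxy member is an enol ether, and that of the hydroxymethyl member is an allylic alcohol. In each, C9 is double-bonded to C4, and C4 bears a methyl group. The nitrone is the same in both members: C3 is a methylene end double-bonded to N5, N5 bears an ethyl group and a formal positive charge, and O2 bears a formal negative charge. Two bonds form in each reaction, C3-C9 and O2-C4, and no bond breaks as drawn. C3-N5 drops to a single bond, and C9-C4 drops to a single bond. The changed group stands directly on C9, an atom that gains a bond. Each product is a saturated five-membered ring of N5, C3, C9, C4 and O2, with the ethyl group on N5, the methyl group on C4 and the changed group on C9. C9 and C4 are drawn as stereocentres.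

No structure is optimised anew for the other kind of energy: geometries and harmonic frequencies are those of B3LYP-D3(BJ)/def2-SVP; the zero of both barriers is the separated molecules; every barrier below is computed at B3LYP-D3(BJ)/def2-SVP in the gas phase; at 1.0 kcal/mol or less a gap counts as too close to call; for the free energies every molecule counts as an ideal gas at 1 atm and 298.15 K; the free energy, unlike the electronic energy, counts that two separate molecules give up free motion to reach one saddle point. In electronic energy one finds a barrier of 10.7 kcal/mol for the methoxy member and of 6.2 kcal/mol for the hydroxymethyl member; the hydroxymethyl member's is the lower by 4.5 kcal/mol. In free energy the calculation gives 23.8 kcal/mol for the methoxy member and 20.4 kcal/mol for the hydroxymethyl member: the hydroxymethyl member has the lower barrier, by 3.4 kcal/mol. Between electronic energy and free energy the two barriers move by +13.1 kcal/mol (the methoxy member) and +14.2 kcal/mol (the hydroxymethyl member); the gap between the two, counted as the hydroxymethyl member's barrier less the methoxy member's, changes from -4.5 kcal/mol to -3.4 kcal/mol, by 1.1 kcal/mol. Over 211 counted pairs, made of 286 reactions of this class, a single barrier moves by a median of 14.6 kcal/mol, the gap of a pair by a median of 0.5 kcal/mol, signs left aside; eight of ten gaps stay within 0.8 kcal/mol; of the 136 pairs whose gap is called in electronic energy, the order in free energy is the same in 116, the reverse in none and too close to call in 20; this pair is among those counted. With a further pair of the class in view, take the gap in electronic energy as the estimate of the gap in free energy, usually to within 0.8 kcal/mol; against a gap's 0.5 kcal/mol, a barrier's own median move is 14.6 kcal/mol: twice as much or more; these numbers are on the change of the kind of energy alone, not on how true the harmonic treatment is. Worked on this pair: a move of 1.1 kcal/mol, beyond the allowance of 0.8 kcal/mol; the hydroxymethyl member has the lower barrier in electronic energy and in free energy alike: the order holds.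

How often such an estimate holds was counted on some computed cases of the class; for further cases it may hold less often.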